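`C[c:8]1[nH][c:5](O)[cH:9][c:4]1N`

In each of these pyrroles C8 carries a methyl group and C5 carries a hydroxy group, with the ring nitrogen and its hydrogen between them. C9 is a ring carbon with one hydrogen that links C5 to C4, and C4 is bonded to both C9 and C8. The amino member `C[c:8]1[nH][c:5](O)[cH:9][c:4]1N`, the methyl member `C[c:4]1[cH:9][c:5](O)[nH][c:8]1C`, the hydrogen member `C[c:8]1[cH:4][cH:9][c:5](O)[nH]1` and the hydroxy member `C[c:8]1[nH][c:5](O)[cH:9][c:4]1O` differ only in the group on C4. That group stands on a carbon directly bonded to C8, one of the two atoms of the new bond, and two bonds away from C5, the other one. The amino and hydroxy members place a heteroatom with lone pairs on C4, the methyl member places a carbon there, and the hydrogen member has only its hydrogen.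

All four members share one change. C5-C8 forms across the ring, C5-C9 drops to a single bond, C4-C9 rises to a double bond and C8-C4 drops to a single bond. For the amino member the step is `C[c:8]1[nH][c:5](O)[cH:9][c:4]1N>>C[C:8]12N[C:5]1(O)[CH:9]=[C:4]2N`. The five-membered ring of each reactant gives way to a bicycle, a three-membered ring holding the nitrogen fused to a four-membered carbon ring. On the product side the group on C4 stands on the new double bond, as in `CC12NC1(O)C=C2N`.

From the structures one would expect the barrier to depend on how much ring stabilization is lost on the way up. The forecaster reasoned that a lone-pair donor on C4 would push density into a ring already rich in it from the nitrogen and the hydroxy group on C5. That excess should weaken the stabilization of the reactant and raise the delocalized ring relative to the localized product. The donor would then sit on an ordinary double bond, where its conjugation should be comfortable. The forecaster judged the amino group the strongest donor and expected it to lower the barrier most, with hydroxy next. The methyl group should be a weaker donor, and it should help mainly through mild stabilization of the forming alkene. That member would stand below hydrogen but above the two heteroatom donors. Hydrogen would offer no electronic push, and it would leave the full penalty to be paid.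

What follows is electronic energy at ωB97M-V/def2-TZVP on geometries from B3LYP-D3(BJ)/def2-SVP in the gas phase wherever nothing else is named, with each barrier counted from the minimum at the reactant end of the path. The blind forecast that the barriers would rise in the order the amino member, the hydroxy member, the methyl member and the hydrogen member holds as far as the calculation tells them apart: in rising order of the barrier in electronic energy above the minimum at the reactant end of the path at ωB97M-V/def2-TZVP//B3LYP-D3(BJ)/def2-SVP in the gas phase: the amino member, 80.9 kcal/mol, and the hydroxy member, 81.6 kcal/mol, about the same; the methyl member, 91.9 kcal/mol; the hydrogen member, 95.8 kcal/mol. The series covers a range of 14.9 kcal/mol between the lowest and the highest value of the barrier in electronic energy above the minimum at the reactant end of the path at ωB97M-V/def2-TZVP//B3LYP-D3(BJ)/def2-SVP in the gas phase in the series.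

Which other quantity changes from member to member? The first candidate is the reaction energy. In rising order of the reaction energy in electronic energy between the minima at the two ends of the path at ωB97M-V/def2-TZVP//B3LYP-D3(BJ)/def2-SVP in the gas phase: the amino member, 62.5 kcal/mol; the hydroxy member, 64.5 kcal/mol; the methyl member, 69.3 kcal/mol; the hydrogen member, 73.1 kcal/mol. Does the reaction energy go along with the barrier here?

Among the four members, in every pair that differs in both, the lower barrier in electronic energy above the minimum at the reactant end of the path at ωB97M-V/def2-TZVP//B3LYP-D3(BJ)/def2-SVP in the gas phase goes with the lower reaction energy between the minima at the two ends of the path.

The next quantity is the length of the forming C5-C8 bond at the saddle point. The optimised structures show a C5-C8 distance of 1.90 Å at the transition state of the amino member and a C5-C8 distance of 1.90 Å at the transition state of the hydroxy member. The remaining two have a C5-C8 distance of 1.87 Å at the transition state of the methyl member and a C5-C8 distance of 1.85 Å at the transition state of the hydrogen member. For the place of each saddle point on the path, by bond order is meant the Wiberg bond order in the IAO basis, at B3LYP-D3(BJ)/def2-SVP. The transition state of the amino member is early, and the transition state of the hydroxy member is early. The transition state of the methyl member is early, and the transition state of the hydrogen member is central.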